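`c1ccc(C[C@@H:6]2[CH:1]=[N:3][CH2:5]2)cc1`

What has to be made and broken among C6-C5, C6-C1, C1-N3 and N3-C5 in `c1ccc(C[C@@H:6]2[CH:1]=[N:3][CH2:5]2)cc1>>c1ccc(C/[CH:6]=[CH:1]\[N:3]=[CH2:5])cc1`? The step drawn here, read from left to right, is a four-electron ring opening of a 1-azetine.

Start with the reactant, and read the ring atom by atom. You have a four-membered ring of C1, N3, C5 and C6, with no formal charge anywhere. C1 carries one hydrogen and is double-bonded to N3. N3 carries no hydrogen and is singly bonded to C5, a methylene carbon. C5 is bonded to C6, and C6 is bonded to C1, each by a single bond. What sits on C6? One hydrogen and a benzyl group, that is, a methylene carbon joined to a phenyl ring. C6 is also the one stereocentre of the molecule as drawn.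

How many of the ring bonds are touched? All four of them. Which one is lost outright? C6-C5 breaks, and it is the only bond that does. Does any new pair of atoms become bonded? No: each of the other three changes happens between atoms that are already joined. C6-C1 rises to a double bond, N3-C5 rises to a double bond, and C1-N3 drops to a single bond. Does any hydrogen change its atom? No, and the benzyl group stays on C6 with its phenyl ring as drawn.

What is new in the product, then? It is an open chain with no four-membered ring, and its two double bonds are linked through N3 and C1. C5 is now a methylene end on N3, and C6 has stopped being a stereocentre. The benzyl group and N3 are drawn cis across C6-C1.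

Both barriers count from the reactant at its lowest located minimum, at B3LYP-D3(BJ)/def2-SVP in the gas phase, with geometries and harmonic frequencies of that level; in this class one molecule passes through the saddle point. The energy that vibrations keep at absolute zero, the zero-point energy, differs between starting point and saddle point: that difference is added. A correction of -1.7 kcal/mol leads from 38.4 kcal/mol in electronic energy to 36.7 kcal/mol with zero-point energy. 329 reactions counted for the class: a median correction of -1.8 kcal/mol, four in five between -2.1 kcal/mol and -1.5 kcal/mol. Taking 1.8 kcal/mol off the electronic barrier of each of these reactions gave the one with zero-point energy to within 0.3 kcal/mol in at least four cases in five: the margin to keep. Here: 38.4 kcal/mol less 1.8 kcal/mol leaves 36.6 kcal/mol, against 36.7 kcal/mol computed: 0.1 kcal/mol apart, inside the margin.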